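Question: follow the rearrangement `C[O:9][C:5](=[O:4])[CH:7]=O>>C[O+:9]=[C-:5][O:4][CH:7]=O` along its computed path and say where the transition state lies, how high it is, and how the bonds O4-C7 and C5-C7 stand on the way.

At the reactant end nothing has changed yet, and the structure `C[O:9][C:5](=[O:4])[CH:7]=O` can be read as drawn. C5 is the ester carbon. It carries the methoxy oxygen O9, the carbonyl oxygen O4 and the formyl carbon C7. O4 is bonded to C5 alone, and C7 bears a hydrogen and its own carbonyl oxygen. In the product `C[O+:9]=[C-:5][O:4][CH:7]=O` the formyl group sits on O4. C5 keeps only its two oxygen neighbours and is drawn with a negative formal charge, next to a positive one on O9.

Comparing the two drawings gives the bond changes. O4-C7 forms. C5-C7 breaks. C5-O4 drops to a single bond, and O9-C5 rises to a double bond. The formyl carbon thus moves from C5 to the neighbouring oxygen, and C5, O4 and C7 make up a ring of three atoms at the transition state, while O9 stands outside that ring.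

Three questions are open. Where on the path does the transition state lie? How high is it? Do the bonds change in one go or in separate stages?

Two conventions are needed for the answers. For the energies, barriers are counted from the minimum at the reactant end of the path; unless something else is named they are given in electronic energy, in the gas phase, at B3LYP-D3(BJ)/def2-SVP. For the bonds, the bond orders are of Wiberg's kind, in the IAO basis.

On the stages the calculation is plain: along the path the bonds change in one stage. As to the position of the saddle point, the transition state lies at 48% of the stretch of the path in which the bonds change, and judged by how far the bond changes have come, the transition state is central.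

The thing to look at there is the triangle C5, O4, C7, with the migrating carbon held by both of its partners. In the computed path, 48% into the stretch of the path in which the bonds change, the electronic energy at B3LYP-D3(BJ)/def2-SVP in the gas phase stands at 57.6 kcal/mol above the minimum at the reactant end of the path; O4-C7 is 1.62 Å long (bond order 0.56), C5-C7 is 1.82 Å long (0.48).

This point is the top of the path, and the calculation accordingly finds a barrier in electronic energy above the minimum at the reactant end of the path at B3LYP-D3(BJ)/def2-SVP in the gas phase that comes to 57.6 kcal/mol. A single-point energy on the same geometry yields a barrier in electronic energy above the minimum at the reactant end of the path at ωB97M-V/def2-TZVP//B3LYP-D3(BJ)/def2-SVP in the gas phase that comes to 55.6 kcal/mol.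

How do the two bonds to C7 run through their change? For the new bond, O4-C7 reaches half of its change at 45% of the stretch of the path in which the bonds change. For the old one, C5-C7 reaches half of its change at 49% of that stretch.

What remains is the product side of the saddle point. There the thing to check is what is left between C7 and C5, how the link from C7 to O4 stands, and what energy the molecule has. At this stage, 76% into the stretch of the path in which the bonds change, the electronic energy at B3LYP-D3(BJ)/def2-SVP in the gas phase stands at 50.7 kcal/mol above the minimum at the reactant end of the path; O4-C7 is 1.45 Å long (bond order 0.81), C5-C7 is 2.07 Å long (0.13).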